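Which groups sit on or next to the reacting atoms in `CC[C:8](CC)([CH2:3]C(=O)C(F)(F)F)[Se@:2](C)=[O:6]>>CC[C:8](CC)=[CH:3]C(=O)C(F)(F)F.C[Se:2][OH:6]`?

The step drawn here, read from left to right, is a selenoxide syn elimination.

C8 carries two ethyl groups and is bonded to both Se2 and C3. Se2 carries a methyl group and O6, which is drawn doubly bonded to it, and Se2 is drawn as a stereocentre. C3 is a methylene carbon: one of its two hydrogens is H3, and its remaining bond leads to a carbonyl carbon that bears a trifluoromethyl group.

Which bonds change, and between which atoms? H3 passes from C3 to O6: the H3-C3 bond breaks and the H3-O6 bond forms. The C8-Se2 bond breaks in the same step. C3-C8, a single bond in the reactant, rises to a double bond.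

What does the one molecule `CC[C:8](CC)([CH2:3]C(=O)C(F)(F)F)[Se@:2](C)=[O:6]` give? It gives two. One product is `CC[C:8](=[CH:3]C(=O)C(F)(F)F)CC`, where the double bond C3-C8 joins the carbon with the two ethyl groups to the carbon next to the carbonyl group, and C3 has one hydrogen. The other product is `C[Se:2][OH:6]`: Se2 bears the methyl group and O6, the link between these two atoms is drawn single, O6 bears the former H3, and selenium is drawn with no stereo mark.

The level is B3LYP-D3(BJ)/def2-SVP throughout, and the kind of energy is electronic; a barrier is counted from the reactant at its lowest located minimum; no structure was relaxed in a solvent model: each such model acts on the gas-phase geometries as they are.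

The barrier of this step is 8.8 kcal/mol in the gas phase, 8.9 kcal/mol in a conductor-like polarizable continuum model of toluene: the change of medium shifts the barrier by +0.1 kcal/mol.

Across the 134 steps counted in this class, the same change of medium shifts the barrier by +1.1 kcal/mol in the median, and by +0.4 kcal/mol to +1.5 kcal/mol in eight of ten; this step, itself counted, lies below that span.

Turning to a further step of this class, its barrier in the gas phase plus 1.1 kcal/mol stands for the one in the conductor-like model of toluene; the margin on that is 0.7 kcal/mol (so far does the span reach from its median); that margin is on the change of medium alone; with 0.7 kcal/mol of margin on 1.1 kcal/mol, eight cases of ten share the sign of the shift, while its size runs from +0.4 kcal/mol to +1.5 kcal/mol.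

This step's barrier by the rule is 8.8 kcal/mol plus 1.1 kcal/mol, which is 9.9 kcal/mol; the barrier computed in the conductor-like model of toluene is 8.9 kcal/mol, a distance of 1.0 kcal/mol, outside the margin; the barrier in the gas phase, left as it is, lies 0.1 kcal/mol from the value computed in the conductor-like model of toluene: nearer than the rule's estimate.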